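The groups on and next to the reacting atoms can be read from the reaction as drawn: `C[C:5](/[CH:3]=[C:7](/c1cccc([N+](=O)[O-])c1)[CH:1]=[CH2:4])=[C:8]=O>>C[C:5]1=[CH:3][C:7](c2cccc([N+](=O)[O-])c2)=[CH:1][CH2:4][C:8]1=O`. As drawn, from left to right, this step is a six-electron ring closure of a dienylketene to a cyclohexa-2,4-dienone.

The reactant holds six carbons in one open chain, running C4, C1, C7, C3, C5, C8, and each end of this chain is unsaturated. At one end stands the ketene unit. C8 carries the oxygen atom through a double bond, is doubly bonded to C5 as well, and bears no hydrogen. C5 carries a methyl group, which therefore stands directly beside the ketene carbon. C3 bears one hydrogen and is doubly bonded to C7. C7 is the branching point of the chain: it bears an aryl group, a phenyl ring with a nitro group at the meta position, and it lies two bonds from C4 and three bonds from C8. C1 bears one hydrogen and is doubly bonded to C4, and C4 is a methylene end with two hydrogens. The aryl group and C1 and C4 thus make up a vinyl-substituted carbon at C7.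

One bond forms and none breaks. C8-C4 forms and joins the two ends of the chain, so a six-membered carbon ring closes. Each bond along the former chain changes its order: C8-C5 drops to a single bond, C5-C3 rises to a double bond, C3-C7 drops to a single bond, C7-C1 rises to a double bond, and C1-C4 drops to a single bond.

What is new in the product is the ring itself, with C8 now a ketone carbon bonded to C4 and C5, and C4 now a ring methylene. The methyl group remains on C5, the aryl group remains on C7, and every hydrogen remains on its carbon.

In this class one molecule passes through the saddle point; level, geometries and harmonic frequencies: B3LYP-D3(BJ)/def2-SVP; an ideal gas, 298.15 K, 1 atm; barriers count from the minimum at the reactant end of the path. The Gibbs free energy of activation is the electronic barrier plus the changes in zero-point energy and thermal enthalpy, plus the entropy term, which is minus the temperature times the change in entropy. This reaction's barrier: 6.4 kcal/mol in electronic energy, 7.1 kcal/mol in free energy; the correction is +0.7 kcal/mol. One molecule keeps its translation and nearly all its rotation: the entropy term alone comes to +1.7 kcal/mol. 53 reactions of the class are counted: their median correction is +1.0 kcal/mol, and four of five run from +0.6 kcal/mol to +1.2 kcal/mol; here it lies inside that range. Adding 1.0 kcal/mol to the electronic barrier of each of these reactions gave the one in free energy to within 0.4 kcal/mol in at least four cases in five: the margin to keep. Here: 7.4 kcal/mol by the sum, 7.1 kcal/mol by the calculation: 0.3 kcal/mol apart, inside the margin.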